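`C[N:6]([CH2:7][CH:4]=[CH2:1])[C:8](c1ccc(Br)cc1)=[CH2:2]`

Six atoms make up the ring in which the bonds change: C2, C8, N6, C7, C4 and C1, taken in that order around it, with C1 and C2 as the pair that closes it. Trust nothing about these atoms until the drawing is on the table: `C[N:6]([CH2:7][CH:4]=[CH2:1])[C:8](c1ccc(Br)cc1)=[CH2:2]>>C/[N:6]=[C:8](/c1ccc(Br)cc1)[CH2:2][CH2:1][CH:4]=[CH2:7]`.

The step drawn here, read from left to right, is a Claisen-type [3,3]-sigmatropic rearrangement of an allyl vinyl or allyl aryl ether, sulfide or amine.

Now check the drawing atom by atom. On the left, C8 and C2 share a double bond, and so do C4 and C1. N6 holds three carbons: the methyl carbon, C7 and C8. C8 also holds the bromophenyl group. C2 and C1 have no bond between them on this side.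

On the right, the chain on C8 runs through C2, C1 and C4 to C7. C2-C1 forms, and N6-C7 breaks: one new bond, one lost. C8-N6 rises to a double bond, and C7-C4 rises to a double bond. C2-C8 drops to a single bond, and C4-C1 drops to a single bond. The methyl group stays on N6, and the bromophenyl group stays on C8.

That much can be read off the structures. Lengths and energies have to come from the calculation, and their terms need stating: energies are given in electronic energy at B3LYP-D3(BJ)/def2-SVP in the gas phase, unless something else is named, and a barrier is counted from the minimum at the reactant end of the path. Likewise, the charges are IAO charges and the bond orders are of Wiberg's kind, in the IAO basis.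

Take C2 and C1: how far apart do they stand near the start, and how much of N6-C7 is left there? 4% into the stretch of the path in which the bonds change, the electronic energy at B3LYP-D3(BJ)/def2-SVP in the gas phase stands at 13.7 kcal/mol above the minimum at the reactant end of the path; C2-C1 is 2.60 Å long (bond order 0.07), N6-C7 is 1.51 Å long (0.93).

Where does the transition state lie? The transition state comes at 50% of the stretch of the path in which the bonds change.

How much of the change in bond order has been made by then? The two forming and breaking bonds have made 47% of their change in bond order at the transition state, on average: by that measure (under 40% early, over 60% late) it is central; where it lies on the way, in per cent of the stretch, is another measure.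

And how high is that saddle point? The climb comes out as a 32.5 kcal/mol barrier in electronic energy above the minimum at the reactant end of the path at B3LYP-D3(BJ)/def2-SVP in the gas phase. Beside it stands a 37.0 kcal/mol barrier in electronic energy above the minimum at the reactant end of the path at ωB97M-V/def2-TZVP//B3LYP-D3(BJ)/def2-SVP in the gas phase.

At the transition state, the ring of six reacting atoms is a chair. The path has a single stage.

Back to C2-C1 and N6-C7: what do their lengths and bond orders show on the far side of the saddle point? 76% into the stretch of the path in which the bonds change, the electronic energy at B3LYP-D3(BJ)/def2-SVP in the gas phase stands at 21.6 kcal/mol above the minimum at the reactant end of the path; C2-C1 is 1.84 Å long (bond order 0.79), N6-C7 is 2.22 Å long (0.17).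

The point at 76% of that stretch is not the path's end: its energy stands 28.3 kcal/mol above the minimum at the product end of the path. The calculation gives a reaction energy of -6.7 kcal/mol in electronic energy between the minima at the two ends of the path at B3LYP-D3(BJ)/def2-SVP in the gas phase.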